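Bonds to track in `C=C(C)[S:9]C.C[C:4](=[O:3])[O:2][OH:1]>>C=C(C)[S@:9](C)=[O:1].C[C:4]([OH:3])=[O:2]`: S9-O1 and H1-O3 form, O1-H1 and O1-O2 break. As drawn, from left to right, this step is an oxidation of a sulfide or thiophene at sulfur by a peracid.

Now the partners, atom by atom, so I can redraw all of this later. The sulfide `C=C(C)[S:9]C` has S9 as its reacting atom. S9 carries two carbons: a methyl group on one side, and on the other an alkenyl carbon that bears a methyl group of its own and a terminal methylene. The sulfur is attached directly to a carbon-carbon double bond, but none of the atoms of that double bond is labelled, and none of its bonds is on my list.

The peracid `C[C:4](=[O:3])[O:2][OH:1]` is peracetic acid. Reading along its chain: C4 bears a methyl group, O3 as the carbonyl oxygen, and O2 as the inner peroxide oxygen. O2 is joined to O1, the terminal oxygen, and O1 holds H1, the only hydrogen on oxygen in this molecule.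

Now the account of the step. O1 is the oxygen that changes partners: O1-O2 breaks, O1-H1 breaks, and S9-O1 forms. It ends up in `C=C(C)[S@:9](C)=[O:1]`, the sulfoxide, drawn with a double bond from S9 to O1 and with one configuration specified at sulfur. S9 keeps its methyl group and its alkenyl carbon, and O1 is the new third neighbour.

H1 ends up on O3, through the new bond H1-O3. What remains of the peracid is acetic acid, `C[C:4](=[O:2])[OH:3]`. Its carbon C4 still bears the methyl group, but the two oxygens have swapped roles: O2-C4 rises to a double bond and C4-O3 drops to a single bond, with O3 now the hydroxyl oxygen and O2 the carbonyl oxygen.

Tally for my notes: six bonds change in the same step, four of them forming or breaking and two changing order, and the atoms involved are S9, O1, O2, O3, C4 and H1.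

At B3LYP-D3(BJ)/def2-SVP in the gas phase: electronic energies, counted from the complex of the two partners; a bond's progress is the share made of its change in Wiberg bond order between the path's two ends. 12.8 kcal/mol is the barrier, -40.8 kcal/mol the reaction energy. The saddle point has S9-O1 at 2.13 Å (bond order 0.45), H1-O3 at 1.66 Å (bond order 0.14), O1-H1 at 1.01 Å (bond order 0.72) and O1-O2 at 1.85 Å (bond order 0.49). 27%: so far, on the mean, the four forming and breaking bonds have come at the saddle point; over 74 steps of the class, computed alike, the median is 26%, and the middle eight tenths run from 22% to 32%: this step lies inside that span. Halved at the median of their reaction energies, -41.7 kcal/mol, these steps show a median of 24% at the saddle points of the more downhill half and of 28% in the other half: in this class the bonds have come less far at the saddle points of the more downhill steps; this step is of the less downhill half. Over 116 classes computed alike the classes' saddle points lie at a median of 27% in the most downhill third of the classes, by their median reaction energies (-107.7 kcal/mol to -31.9 kcal/mol), of 40% in the middle third and of 51% in the third at the uphill end (-6.0 kcal/mol to +37.8 kcal/mol); this step's class, at -41.7 kcal/mol, stands in the first third; for related steps textbooks know this direction, the more downhill the earlier the saddle point, as the Hammond postulate. A next step of this step's class has 6 points to allow for around the class's median: eight of ten or more of its steps keep within that; less far the more downhill that next step is. Oxidised sulfur needs a larger basis than def2-SVP. For steps of this kind the more reliable ωB97M-V/def2-TZVP puts the reaction energy about 10 kcal/mol lower than B3LYP-D3(BJ)/def2-SVP does, which would make it about -51 kcal/mol for this step. At ωB97M-V/def2-TZVP the median reaction energy for this step's class would be about -52 kcal/mol in place of -41.7 kcal/mol.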